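A: Start with the drawing. The reactant `C[c:3]1[cH:4][cH:5][nH][c:8]1N` is a five-membered ring holding one nitrogen, with a methyl group on C3 and an amino group on C8. With labels it is `C[c:3]1[cH:4][cH:5][nH][c:8]1N`.

B: And the product?

A: `C[C:3]1=[CH:4][C@H:5]2N[C@@:8]12N`. C8 and C5 both flank the ring nitrogen, and in the product they are bonded to one another. C8-C5 forms, so the old ring is split into two fused rings.

B: Count them for me.

A: C8, C5 and the nitrogen make a ring of three atoms. C8, C3, C4 and C5 make a ring of four atoms. The only double bond left in the product drawing lies at C3-C4.

B: What happens to the other ring bonds?

A: Before we speak of how bonds change, one convention: bond orders are Wiberg bond orders in the IAO basis, at B3LYP-D3(BJ)/def2-SVP. C8-C3 drops to a single bond. C3-C4 rises to a double bond. C5-C4 drops to a single bond. One bond forms, and the drawings show nothing that breaks.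

B: Where on the path does the saddle point lie?

A: In the calculation the saddle point is central.

B: Then the height. How is it counted?

A: For what comes next, the level is ωB97M-V/def2-TZVP//B3LYP-D3(BJ)/def2-SVP in the gas phase and the energies are given in electronic energy, unless something else is named; a barrier is counted from the minimum at the reactant end of the path. For this ring closure the calculation finds a 95.7 kcal/mol barrier in electronic energy above the minimum at the reactant end of the path at ωB97M-V/def2-TZVP//B3LYP-D3(BJ)/def2-SVP in the gas phase.

B: And the bicyclic product, where does it end up?

A: The two ends of the path are separated by a reaction energy of 72.9 kcal/mol in electronic energy between the minima at the two ends of the path at ωB97M-V/def2-TZVP//B3LYP-D3(BJ)/def2-SVP in the gas phase.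

B: Now pretend we had nothing for this molecule. What could we have leaned on? Which reactions count as relatives, and by what?

A: Here is the definition, and then the count.

The class is defined by the bonds that form and change their bond order (C8-C5 forms, and C8-C3 and C3-C4 and C5-C4 change their bond order), by one reactant molecule and by the RGD1 data set, computed anew at B3LYP-D3(BJ)/def2-SVP; nothing else is shared by rule.

The numbers of the class are counted over the 37 reactions of this class from the RGD1 data set that we have computed anew, each with a path of our own that joins its two ends.

B: Where does that set of barriers sit?

A: Its middle is a median barrier of the class of 84.2 kcal/mol in electronic energy above the minimum at the reactant end of the path. The spread is marked by a 10th-percentile barrier of the class of 80.1 kcal/mol and a 90th-percentile barrier of the class of 96.4 kcal/mol.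

B: The median is not this reaction's barrier. What does the card say for our molecule when it is kept out of the count?

A: Set against the computed value, the class card's estimate of 83.5 kcal/mol for the barrier in electronic energy above the minimum at the reactant end of the path at ωB97M-V/def2-TZVP//B3LYP-D3(BJ)/def2-SVP in the gas phase, made without this reaction, came out 12.2 kcal/mol too low.

B: How good is the card at this game over its own set?

A: Its record is a mean absolute error of 6.6 kcal/mol for the card's own estimate of the barrier in electronic energy (the median of the other members), each member left out in turn. As a count of close hits, for 16% of the members the left-out estimate lies within two kcal/mol of the calculated barrier.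

B: Now the geometry. How long is the new bond at the saddle points of the set?

A: The range is marked by a 10th-percentile C8-C5 length of 1.85 Å at the transition states of the class and a 90th-percentile C8-C5 length of 1.94 Å.

B: And for our own closure of C8 onto C5?

A: The optimised saddle point has a C8-C5 distance of 1.91 Å at the transition state. As for the forecast of that distance, the class card's estimate of 1.88 Å for C8-C5 at the transition state, made without this reaction, came out 0.03 Å too short.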